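The methoxy member: `CO[C:2]1=[CH:9][CH:4]=[CH:10][CH2:3][S:8](=O)(=O)[CH2:1]1>>CO[C:2](/[CH:9]=[CH:4]\[CH:10]=[CH2:3])=[CH2:1].O=[S:8]=O`

The methyl member: `C[C:2]1=[CH:9][CH:4]=[CH:10][CH2:3][S:8](=O)(=O)[CH2:1]1>>C[C:2](/[CH:9]=[CH:4]\[CH:10]=[CH2:3])=[CH2:1].O=[S:8]=O`

The pair shown is made of two reactions of a single class: each time, from left to right as drawn, a cheletropic loss of sulfur dioxide from a 2,7-dihydrothiepine 1,1-dioxide to a hexa-1,3,5-triene whose middle double bond is cis along the chain.

Both members share one framework of labelled atoms. On the left-hand side stands a single molecule, a seven-membered ring in which the six carbons C1, C2, C9, C4, C10 and C3 form a chain whose ends, C1 and C3, are closed by the sulfur S8, and S8 carries two oxygens. On the right-hand side stand two molecules: the open chain of those six carbons, with C1 and C3 as its methylene ends, and sulfur dioxide, which holds S8. C3-S8 and C1-S8 break. The right-hand side has no bond between atoms that are unbonded on the left-hand side. C3-C10, C4-C9 and C2-C1 each rise to a double bond; C10-C4 and C9-C2 each drop to a single bond. The one group that is changed stands on C2: a methoxy group in the methoxy member, a methyl group in the methyl member. On the left-hand side it sits on a ring carbon, on the right-hand side on an inner carbon of the chain. On both sides that carbon is an atom whose bonds change, and it is next to C1, the atom that is cut from S8.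

A difference of 1.0 kcal/mol or less is too close to call; above that, the lower reaction energy is the more negative or less positive one; the reaction energies compared are electronic ones, for the gas phase; right-hand side less left-hand side, taken between the separate, relaxed molecules of the two sides: that is either member's reaction energy; the structures of reactants and products were optimised once, at B3LYP-D3(BJ)/def2-SVP, and both levels use them.

For the reaction energy at M06-2X/def2-TZVP the calculation returns 21.4 kcal/mol for the methoxy member and 23.6 kcal/mol for the methyl member, so that the methoxy member lies 2.2 kcal/mol lower.

At ωB97M-V/def2-TZVP, 21.4 kcal/mol is computed as the reaction energy of the methoxy member, 23.7 kcal/mol as that of the methyl member; the difference comes to 2.3 kcal/mol, and the lower value belongs to the methoxy member.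

The methyl member's reaction energy less the methoxy member's equals the energy of an exchange on paper, in which the methyl member's reaction runs forwards and the methoxy member's backwards.

The methoxy member's reaction energy shifts by 0.0 kcal/mol between M06-2X/def2-TZVP and ωB97M-V/def2-TZVP; the methyl member's shifts by +0.1 kcal/mol; with its sign, the difference is +2.2 kcal/mol before and +2.3 kcal/mol after the change, 0.1 kcal/mol apart.

Within the class (128 counted pairs from 92 reactions), the median shift of a reaction energy is 0.1 kcal/mol in size, the median change of a difference 0.2 kcal/mol; eight in ten differences change by 0.4 kcal/mol or less; ranking is possible at M06-2X/def2-TZVP for 71 pairs: at ωB97M-V/def2-TZVP the ranking comes out the same in 67, opposite in none, too close to call in 4; this pair was itself counted for the class.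

On a further pair from this class, carry the difference at M06-2X/def2-TZVP over unchanged; eight times out of ten the difference at ωB97M-V/def2-TZVP lies within 0.4 kcal/mol of that; in 67 of the 71 ranked pairs the lower member stays the same; for a single reaction energy the median shift, 0.1 kcal/mol, is not above the 0.2 kcal/mol by which a difference changes; what is measured is the change of level, not the error of either level.

Carried over unchanged, this pair's difference would be off by 0.1 kcal/mol, within the 0.4 kcal/mol allowed; and the methoxy member keeps the lower reaction energy from M06-2X/def2-TZVP to ωB97M-V/def2-TZVP.

How often such an estimate holds was counted on some computed cases of the class; for further cases it may hold less often.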